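Start with the groups on the reacting atoms in `CC(C)/[CH:5]=[S+:6]/[O-:7].FC(F)(F)[CH:9]=[CH2:4]>>CC(C)[C@@H:5]1[S:6][O:7][CH2:4][C@H:9]1C(F)(F)F`. C5 carries an isopropyl group and one hydrogen, and it is double-bonded to S6, which bears O7. On the other partner, C9 carries the trifluoromethyl group and C4 is a bare methylene end. Two bonds form, C5-C9 and O7-C4, and these close a five-membered ring. In the same step C5-S6 drops to a single bond and C9-C4 drops to a single bond. The transition state is exo, with a ring of five reacting atoms. As drawn, from left to right, this step is a 1,3-dipolar cycloaddition of a sulfine (a thiocarbonyl oxide) to an alkene.

The forecaster reasoned that the trifluoromethyl group should make the alkene a reasonable electrophile toward the sulfine carbon. It expected the sulfine to be only a moderately reactive dipole, with a fairly strong carbon-sulfur pi bond and a weakly polarized dipole. A barrier somewhat above that of the most reactive dipoles was the expected result. The forecaster reasoned that trading two pi bonds for two sigma bonds should be strongly downhill. It expected the weak sulfur-oxygen single bond and the lost delocalization of the sulfine to temper that gain. It also expected lost stabilization of the alkene by the trifluoromethyl group to take a share, but this premise is mistaken, since that group gives the double bond little or no stabilization. The forecaster concluded that the step should be clearly exothermic without being enormously so.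

Now for the climb itself. What follows is electronic energy at ωB97M-V/def2-TZVP on geometries from B3LYP-D3(BJ)/def2-SVP in the gas phase wherever nothing else is named, with each barrier counted from the separated molecules. For this saddle point the calculation gives a 19.0 kcal/mol barrier in electronic energy above the separated molecules at ωB97M-V/def2-TZVP//B3LYP-D3(BJ)/def2-SVP in the gas phase. The blind forecast of 19.0 kcal/mol for the barrier in electronic energy above the separated molecules at ωB97M-V/def2-TZVP//B3LYP-D3(BJ)/def2-SVP in the gas phase is exactly the calculated value and counts as a hit.

Change the starting point and the same saddle point carries a 23.5 kcal/mol barrier in electronic energy above the complex of the two partners at ωB97M-V/def2-TZVP//B3LYP-D3(BJ)/def2-SVP in the gas phase. How far apart do the two zeros lie? Counted from the complex of the two partners the barrier in electronic energy at B3LYP-D3(BJ)/def2-SVP in the gas phase is 8.0 kcal/mol higher than counted from the separated molecules. The depth of the complex is no sharp number here: in a double-zeta basis close partners borrow each other's basis functions, and that lowers both the complex and the transition state by a few kcal/mol against the separated molecules.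

Next, hold the geometries fixed and vary the level. The barrier in electronic energy above the separated molecules in the gas phase, always with the saddle point and the minima on both sides as optimised at B3LYP-D3(BJ)/def2-SVP, comes to 6.9 kcal/mol at B3LYP-D3(BJ)/def2-SVP, 16.2 kcal/mol at PBE0-D3(BJ)/def2-TZVP, 15.7 kcal/mol at ωB97X-D/6-311+G(d,p), 11.8 kcal/mol at ωB97X-D/def2-SVP and 19.0 kcal/mol at ωB97M-V/def2-TZVP. One at a time, in electronic energy in the gas phase, the change from B3LYP-D3(BJ)/def2-SVP to PBE0-D3(BJ)/def2-TZVP//B3LYP-D3(BJ)/def2-SVP raises the barrier, counted from the separated molecules, by 9.3 kcal/mol. Likewise, in electronic energy in the gas phase, the change from B3LYP-D3(BJ)/def2-SVP to ωB97X-D/6-311+G(d,p)//B3LYP-D3(BJ)/def2-SVP raises the barrier, counted from the separated molecules, by 8.8 kcal/mol. And in electronic energy in the gas phase, the change from B3LYP-D3(BJ)/def2-SVP to ωB97X-D/def2-SVP//B3LYP-D3(BJ)/def2-SVP raises the barrier, counted from the separated molecules, by 4.9 kcal/mol.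

Last, where the step leads. The path ends with a reaction energy of -32.2 kcal/mol in electronic energy between the minima at the two ends of the path at ωB97M-V/def2-TZVP//B3LYP-D3(BJ)/def2-SVP in the gas phase. The same path also carries a reaction energy of -38.1 kcal/mol in electronic energy between the minima at the two ends of the path at B3LYP-D3(BJ)/def2-SVP in the gas phase. Beside these stands a reaction energy of -37.8 kcal/mol in electronic energy between the separate, relaxed molecules of the two sides at ωB97M-V/def2-TZVP//B3LYP-D3(BJ)/def2-SVP in the gas phase. As to where the step ends, the blind forecast of -28.0 kcal/mol for the reaction energy in electronic energy between the separate, relaxed molecules of the two sides at ωB97M-V/def2-TZVP//B3LYP-D3(BJ)/def2-SVP in the gas phase lies 9.8 kcal/mol over the calculated value.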